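Question: how high is the barrier for the fragmentation `C[C:2](C)([N:9]=O)[C:5](C)(O)[CH3:4]>>C[C:2](C)=[C:5](C)O.O=[N:9][CH3:4]`, and by how much does the answer depend on the level at which the energy is evaluated?

Start from the reactant `C[C:2](C)([N:9]=O)[C:5](C)(O)[CH3:4]`. C2 and C5 are neighbouring saturated carbons joined by a single bond. C2 carries two methyl groups and the nitroso nitrogen N9. C5 carries a hydroxyl group and two methyl groups, and one of these methyl carbons is C4. The products are the enol `C[C:2](C)=[C:5](C)O` and nitrosomethane `O=[N:9][CH3:4]`.

Reading the two sides against each other gives the bond changes. C2-N9 breaks, which frees the nitroso group from its carbon. C5-C4 breaks, which frees a methyl group from the carbinol carbon. C4-N9 forms, which joins those two fragments into the second product. C5-C2 rises to a double bond, which leaves the enol with its hydroxyl group on C5. All of this happens in the same step. At the saddle point the reacting atoms C2, C5, C4 and N9 form a ring of four atoms.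

The saddle point and the minima on both sides of it were optimised at B3LYP-D3(BJ)/def2-SVP in the gas phase; every other level is a single point on those geometries. A convention is needed for the energies: unless something else is named, an energy here is an electronic energy at B3LYP-D3(BJ)/def2-SVP in the gas phase, and a barrier is counted from the minimum at the reactant end of the path.

How high is the climb to this four-atom ring, level by level? In the calculation, on the geometries optimised at B3LYP-D3(BJ)/def2-SVP, the saddle point's and those of the minima on both sides, the barrier in electronic energy above the minimum at the reactant end of the path in the gas phase comes to 56.6 kcal/mol at B3LYP-D3(BJ)/def2-SVP, 56.7 kcal/mol at B3LYP/def2-SVP and 66.7 kcal/mol at ωB97M-V/def2-TZVP.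

What does the products' side look like? At the geometry's own level the step shows a 14.6 kcal/mol reaction energy in electronic energy between the minima at the two ends of the path at B3LYP-D3(BJ)/def2-SVP in the gas phase. Leaving out the dispersion term gives a 12.3 kcal/mol reaction energy in electronic energy between the minima at the two ends of the path at B3LYP/def2-SVP//B3LYP-D3(BJ)/def2-SVP in the gas phase. The third level yields a 19.8 kcal/mol reaction energy in electronic energy between the minima at the two ends of the path at ωB97M-V/def2-TZVP//B3LYP-D3(BJ)/def2-SVP in the gas phase.

What are the shifts of the barrier against the geometry's own level? For the dispersion term, at B3LYP-D3(BJ)/def2-SVP, in electronic energy, the D3(BJ) dispersion term moves the barrier, counted from the minimum at the reactant end of the path, by 0.2 kcal/mol, which counts as about the same. For the third level, going from B3LYP-D3(BJ)/def2-SVP to ωB97M-V/def2-TZVP//B3LYP-D3(BJ)/def2-SVP, in electronic energy in the gas phase, raises the barrier, counted from the minimum at the reactant end of the path, by 10.1 kcal/mol.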